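`[H]/N=[CH:1]/[N:5](C)/[N:9]=[N:4]\[H]`

A methyl group and the imine carbon C1 sit on N5, and N9 stands next to N5, in the step drawn as `[H]/N=[CH:1]/[N:5](C)/[N:9]=[N:4]\[H]>>[H]/N=[CH:1]/[N+:9](=[N:4]/[H])[N-:5]C`. The bonds that change in this step: a carbon-nitrogen bond forms and a carbon-nitrogen bond breaks; the members of its class, steps that start from one molecule, drawn from two public data sets and recomputed here, share this pattern. For the class it counts which bonds change and which of them share an atom, nothing else in the molecule; no member has more than 9 non-hydrogen atoms. The reactant `[H]/[N:4]=[N:9]\[N:5](C)/[CH:1]=N/[H]` is an open chain of nitrogens capped at one end by that imine unit. C1 carries one hydrogen and a double bond to an imine nitrogen, which carries a hydrogen of its own. N5 is a neutral nitrogen with three single bonds: to the methyl carbon, to C1 and to N9. N9 is joined to N4 by a double bond, and N4 ends the chain with one hydrogen. The N5-C1 bond breaks and the C1-N9 bond forms. These two bonds share C1, and their nitrogen ends, N5 and N9, are bonded to each other. At the saddle point C1, N5 and N9 form a three-membered ring, and N4 lies outside it. What is new in the product `[H]/[N:4]=[N+:9](/[CH:1]=N/[H])[N-:5]C` is the C1-N9 bond: N9 now bears C1, N5 and N4 and carries a formal positive charge, while N5, with the methyl group and N9 as its two neighbours, carries a formal negative charge. The two barriers told here count from the minimum at the reactant end of the path; in this class one molecule passes through the saddle point; all at B3LYP-D3(BJ)/def2-SVP in the gas phase, the geometries and harmonic frequencies too. At absolute zero the vibrations still hold energy, the zero-point energy; its change up to the saddle point corrects the electronic barrier. In electronic energy the barrier is 72.2 kcal/mol, with zero-point energy 69.9 kcal/mol: this step's correction comes to -2.3 kcal/mol. -2.2 kcal/mol is the median correction over 49 of the class's steps, and -3.1 kcal/mol to -1.4 kcal/mol holds four in five of them; the step told here lies inside that range. On a further step of the class take 2.2 kcal/mol off the electronic barrier and keep a margin of 0.9 kcal/mol: that held in at least four of five counted steps. What the median correction gives here, 70.0 kcal/mol, misses the computed 69.9 kcal/mol by 0.1 kcal/mol: inside the margin.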